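Student: In `Clc1ccc(/[CH:1]=[CH:2]\[CH2:3][SiH3:9])cc1>>Clc1ccc([C@@H:1]([SiH3:9])[CH:2]=[CH2:3])cc1`, what happens at the silicon, and in what sequence?

Tutor: Let us put that as one pointed question: at the top of the path, which of the two carbons, C3 or C1, has the firmer hold on Si9?

Start with the drawing. As drawn, from left to right, this step is a 1,3-silyl shift of an allylsilane. On the left, Si9 sits on C3, a methylene carbon. C3 is joined to C2, and C2 is double-bonded to C1, which carries the chlorine-bearing benzene ring. On the right, Si9 sits on C1, next to that ring, and the chain ends in a methylene group at C3. So Si9-C1 forms and Si9-C3 breaks. Between them, C2-C1 drops to a single bond and C3-C2 rises to a double bond. Does the silicon let go of C3 while C1 is still out of reach? Does the path stop anywhere on the way? What charge does Si9 carry in transit?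

Bond orders are Wiberg bond orders in the IAO basis and charges are IAO charges, at B3LYP-D3(BJ)/def2-SVP. Take the lengths to begin with. The old bond starts with Si9-C3 at 1.90 Å at the reactant end of the path, and the new one ends with Si9-C1 at 1.91 Å at the product end of the path. The optimised structure between those ends has 2.40 Å for Si9-C1 and 2.42 Å for Si9-C3 at the transition state. Now the bond orders, which give an Si9-C1 bond order of 0.21 beside an Si9-C3 bond order of 0.21. Each bond can then be counted against its own start and end: Si9-C1 stands at 22% of its change in bond order, while Si9-C3 stands at 77% of its change in bond order. That answers our question: Si9-C3 is further along than Si9-C1 at the transition state, and along the path Si9-C3 changes before Si9-C1. The allyl carbons are caught in between, with a C3-C2 bond order of 1.30 at the transition state and a C2-C1 bond order of 1.22.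

Where does this structure lie along the way? On average the two forming and breaking bonds stand at 49% of their change in bond order, and the transition state is central. The calculation assigns the step a synchronicity of 0.44 at the transition state, and the path has a single stage.

Next, the charges. Si9 has a charge of 0.64 e on Si9 at the reactant end of the path, and then a charge of 0.74 e on Si9 at the transition state. Its destination, C1, has a charge of -0.16 e on C1 at the reactant end of the path, and then a charge of -0.26 e on C1 at the transition state.

How high is the climb? Barriers are counted from the reactant at its lowest located minimum; unless something else is named they are given in electronic energy, in the gas phase, at ωB97M-V/def2-TZVP//B3LYP-D3(BJ)/def2-SVP. The calculation gives a 48.4 kcal/mol barrier in electronic energy above the reactant at its lowest located minimum at ωB97M-V/def2-TZVP//B3LYP-D3(BJ)/def2-SVP in the gas phase. And where does the step end? The two sides are separated by a 3.4 kcal/mol reaction energy in electronic energy between the separate, relaxed molecules of the two sides at ωB97M-V/def2-TZVP//B3LYP-D3(BJ)/def2-SVP in the gas phase.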